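`[Pd+:6](<-[P:2](C1CCCCC1)(C1CCCCC1)C1CCCCC1)(<-[OH:4][B-:3](O)([c:5]1cccs1)O)[c:1]1c(ccc(n1)C)C(=O)NS(c1ccc(C)cc1)(=O)=O`

Next to the metal I find a pyridine ring through C1, a phosphine through P2, and a boronate through O4. I write the step out. `[Pd+:6](<-[P:2](C1CCCCC1)(C1CCCCC1)C1CCCCC1)(<-[OH:4][B-:3](O)([c:5]1cccs1)O)[c:1]1c(ccc(n1)C)C(=O)NS(c1ccc(C)cc1)(=O)=O>>[Pd:6](<-[OH:4][B:3](O)O)([c:1]1nc(C)ccc1C(NS(=O)(c1ccc(cc1)C)=O)=O)(<-[P:2](C1CCCCC1)(C1CCCCC1)C1CCCCC1)[c:5]1sccc1`. What happens here is a transmetalation from boron to palladium. I read the boron now. B3 holds O4, a pair of hydroxyl groups, and a thienyl ring through C5. OrbMol v2, a neural network potential, gave the geometries and energies. P2 belongs to tricyclohexylphosphine. C5 already touches Pd6 at the start, though the drawing shows no bond between the two. The bond Pd6-C5 is completed, and C5-B3 is lost. The pyridine ring also carries a methyl group and an acyl sulfonamide. This is one step of the cycle, from a complex taken as formed.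

The forecaster saw only the drawing and judged the ring of palladium, oxygen, boron and carbon to be preorganised, with little to do beyond sliding C5 from boron to palladium. The cationic metal looked strongly electrophilic, the tetrahedral boronate looked like a good donor, and the electron-rich thienyl ring seemed able to carry the developing charge at C5, so the forecaster expected a low barrier. Ring strain and the poor site facing the phosphine were taken to keep that barrier from vanishing, with the cyclohexyl groups adding a little steric cost. Charge separation was thought to collapse along the path as boron relaxed to planar and palladium gained a true carbon sigma bond, which made the step look clearly downhill. The weak donor oxygen of the boric acid and the strongly donating phosphine across the metal from C5 were thought to temper that gain. An easy, exothermic step suggested a fairly early saddle point, with the carbon to boron bond stretched only modestly and the palladium contact to C5 still long.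

Now I turn to the calculation. The scale is gas-phase electronic energy, and a barrier counts from the first minimum. The path climbs to a saddle point 9.3 kcal/mol above the start. Only one starting conformer was followed. On the barrier the forecaster said 9.0 kcal/mol, which is 0.3 kcal/mol too low. I go on to the end of the step. The second minimum sits 5.8 kcal/mol below the first. That leaves a barrier of 15.1 kcal/mol for the way back. For end minus start the guess was -14.0 kcal/mol, 8.2 kcal/mol too low. Pd6-C5 is 2.35 Å before the step, 2.12 Å at the saddle point and 2.04 Å after the step. The potential was trained to reproduce ωB97M-V/def2-TZVPD results. For the forming bond at the saddle point the guess was 2.27 Å, 0.15 Å too long. I check the other bond. C5-B3 goes from 1.65 Å before the step to 2.05 Å at the saddle point. For the breaking bond at the saddle point the guess was 1.83 Å, 0.22 Å too short. Then I follow the oxygen. B3-O4 reads 1.47 Å at the saddle point, against 1.54 Å before the step and 1.39 Å after the step. Pd6-O4 is 2.14 Å before the step and 2.18 Å at the saddle point. The phosphine is my next stop. Before the step Pd6-P2 is 2.30 Å, at the saddle point 2.33 Å, after the step 2.40 Å. I finish with the angles at the metal. The angle C1-Pd6-C5 moves from 100° through 88° at the saddle point to 81°. At the saddle point C5 stands opposite P2, and O4 opposite C1. The angle P2-Pd6-C5 goes from 178° at the saddle point to 173° after the step.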